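Two bonds have to be made in `N#CC[N:8]=[N+:7]=[N-:3].CN(C)C(=O)[C:6]#[CH:2]>>CN(C)C(=O)[c:6]1[n:8](CC#N)[n:7][n:3][cH:2]1`: N8-C6 and N3-C2. As drawn, from left to right, this step is a 1,3-dipolar cycloaddition of an azide to an alkyne.

What are the two molecules on the left? One is cyanomethyl azide, with a chain of three nitrogens, N8, N7 and N3; N7 is drawn with a positive formal charge and N3 with a negative one. N8 carries a methylene group, and that methylene carries the cyano group. The other is a terminal alkyne, the dimethylamide of propiolic acid. C2 bears a hydrogen, and C6 bears the carbonyl carbon of the amide.

What stands on the right? You have one molecule, a triazole, with no formal charges left. Its ring has five members, three nitrogens and two carbons. N8-C6 closes the ring at one end of the azide chain, and N3-C2 closes it at the other. Which drawn bond is gone? The triple bond between C6 and C2; those two carbons are now neighbours in the ring. And the substituents? The methylene on N8 and the amide carbonyl on C6 stand on adjacent ring atoms, while the hydrogen on C2 stands next to N3, which carries no substituent.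

Reaction energies are differences between the separate, relaxed molecules of the two sides; both levels are run on one set of geometries, from B3LYP-D3(BJ)/def2-SVP; the comparison is of electronic energies in the gas phase. At B3LYP/def2-SVP this step's reaction energy is -71.3 kcal/mol; at B3LYP-D3(BJ)/def2-SVP it is -78.5 kcal/mol: a shift of -7.2 kcal/mol. Over 427 counted steps of this class, shifts run from -8.2 kcal/mol to -5.3 kcal/mol in eight cases of ten, with a median of -6.7 kcal/mol; this step is among those counted and lies inside that span. On a further step of the class, take 6.7 kcal/mol off the value at B3LYP/def2-SVP, and the result estimates its reaction energy at B3LYP-D3(BJ)/def2-SVP, usually to within 1.5 kcal/mol (how far the span above reaches from its median); that margin is on the change of level alone. Applied to this step, the rule turns -71.3 kcal/mol into -78.0 kcal/mol (less 6.7 kcal/mol), against -78.5 kcal/mol at B3LYP-D3(BJ)/def2-SVP; the difference, 0.5 kcal/mol, is inside the margin.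

How often such an estimate holds was counted on some computed cases of the class; for further cases it may hold less often.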